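Student: In this step, which atoms of the nitrile oxide and the aldehyde bond to each other, and what can be said about its barrier?

Tutor: Start from the groups on the reacting atoms, as drawn: `FC(F)(F)[C:1]#[N+:3][O-:2].C[C@H](Br)[CH:9]=[O:6]>>C[C@H](Br)[C@@H:9]1[O:2][N:3]=[C:1](C(F)(F)F)[O:6]1`. As drawn, from left to right, this step is a 1,3-dipolar cycloaddition of a nitrile oxide to a carbonyl group. On the left, C1 bears a trifluoromethyl group and is triple-bonded to N3. N3 carries a formal positive charge, and O2, bonded to N3, carries a formal negative charge. The partner is an aldehyde: C9 bears one hydrogen and is double-bonded to O6. The remaining neighbour of C9 is a stereogenic carbon bearing a bromine atom, a hydrogen and a methyl group. Two bonds form: C1-O6 and O2-C9. O6-C9 drops to a single bond, and C1-N3 is drawn as a double bond in the product. The product has a five-membered ring of C9, O2, N3, C1 and O6, and it carries no formal charges. C9 is a new stereocentre, drawn with a defined configuration. The geometries are those optimised in the gas phase, and a solvent model enters by single-point energies on them; barriers are told in electronic energy, at B3LYP-D3(BJ)/def2-SVP; the zero of every barrier is the separated molecules. For this step the calculation gives a barrier of 12.0 kcal/mol in the gas phase and of 14.3 kcal/mol in a conductor-like polarizable continuum model of acetonitrile, and the shift is +2.3 kcal/mol. With 72 steps of this class counted, the shift of the barrier has +2.8 kcal/mol as its median and +2.3 kcal/mol to +3.5 kcal/mol as the span of eight in ten; this step, itself counted, lies at the lower edge of that span. For a further step that belongs to this class, the barrier in the conductor-like model of acetonitrile is estimated as the one in the gas phase plus 2.8 kcal/mol; the margin on that is 0.7 kcal/mol (so far does the span reach from its median); the margin speaks of the shift alone and leaves open whether the continuum model is right. This step's barrier by the rule is 12.0 kcal/mol plus 2.8 kcal/mol, which is 14.8 kcal/mol, beside 14.3 kcal/mol computed in the conductor-like model of acetonitrile, a distance of 0.5 kcal/mol, inside the margin; the barrier in the gas phase, left as it is, lies 2.3 kcal/mol from the value computed in the conductor-like model of acetonitrile.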